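Start with the groups at the reacting atoms in `Fc1ccc([C:3]#[N+:2][CH2-:9])cc1.FC(F)C[C:7]#[CH:8]>>Fc1ccc([C:3]2=[N:2][CH2:9][C:7](CC(F)F)=[CH:8]2)cc1`.

The step drawn here, read from left to right, is a 1,3-dipolar cycloaddition of a nitrile ylide to an alkyne.

On the left stands `[CH2-:9][N+:2]#[C:3]c1ccc(F)cc1`. Its C3 carries a para-fluorophenyl group and is triple-bonded to N2, which bears the positive formal charge. N2 is joined to C9, a methylene end with two hydrogens and the negative formal charge. The aryl ring is bonded to C3 through one ring carbon, and its fluorine stands on the ring carbon opposite.

The partner, `[CH:8]#[C:7]CC(F)F`, is a terminal alkyne. Its C8 end carries one hydrogen. Its C7 end carries a methylene group, and that methylene carries a difluoromethyl group, with both fluorines on the one carbon. The fluorine-bearing carbon is thus one carbon removed from C7.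

On the right stands one neutral molecule, `Fc1ccc([C:3]2=[N:2][CH2:9][C:7](CC(F)F)=[CH:8]2)cc1`, with a five-membered ring of four carbons and one nitrogen. Its ring atoms run C3, N2, C9, C7, C8.

Two bonds form. C3-C8 is a new bond between the aryl-bearing carbon of the ylide and the hydrogen-bearing end of the alkyne. C9-C7 is a new bond between the methylene end of the ylide and the alkyne carbon with the side chain. No bond breaks as drawn. The triple bond C8-C7 is a double bond in the product. The carbon-nitrogen triple bond of the ylide is a double bond in the ring, and the product carries neither of the two formal charges.

Only the level of the energy changes: the geometries are those of B3LYP-D3(BJ)/def2-SVP; a reaction energy is the difference between the separate, relaxed molecules of the two sides; the energies are electronic, in the gas phase. This step's reaction energy reads -94.9 kcal/mol at B3LYP-D3(BJ)/def2-SVP and -97.0 kcal/mol at ωB97M-V/def2-TZVP, a shift of -2.1 kcal/mol. Over 296 counted steps of this class, the median shift is -2.9 kcal/mol, with eight of ten between -4.5 kcal/mol and -2.2 kcal/mol; this step is among those counted and lies over that span. For a further step of this class, its reaction energy at B3LYP-D3(BJ)/def2-SVP less 2.9 kcal/mol stands for the one at ωB97M-V/def2-TZVP, give or take 1.6 kcal/mol, as far as that span reaches from the median; such a margin covers the move from one level to the other and says nothing of the error left at the second. Worked on this step, -94.9 kcal/mol less 2.9 kcal/mol makes -97.8 kcal/mol; at ωB97M-V/def2-TZVP the calculation gives -97.0 kcal/mol, 0.8 kcal/mol away, inside the margin; since the margin is the span's longer side, a step beyond the end nearer the median can still lie inside it.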